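The forecaster judged the whole step from this drawing: `CC[N+:4](=[CH2:3])[O-:1].C/[CH:9]=[CH:8]\C1OCCO1>>CC[N:4]1[CH2:3][C@@H:8](C2OCCO2)[C@@H:9](C)[O:1]1`.

As drawn, from left to right, this step is a 1,3-dipolar cycloaddition of a nitrone to an alkene.

Partner A is `[CH2:3]=[N+:4]([O-:1])CC`, which bears O1, C3 and N4, and partner B is `C/[CH:9]=[CH:8]\C1OCCO1`, which bears C8 and C9.

I read the drawing atom by atom. O1 is bonded to N4, and N4 carries the ethyl group. N4 is double-bonded to C3, which is a methylene end. Formally N4 is positive and O1 is negative. In the other molecule C8 and C9 share a double bond, drawn cis. C9 bears a methyl group. C8 bears a five-membered ring with two oxygens in it. Two bonds form: C3-C8 and O1-C9. The product holds a new five-membered ring of C3, N4, O1, C9 and C8.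

Now I retrace the forecast. The forecaster judged that neither substituent would activate the double bond strongly. It reasoned that the two partners would then be roughly neutral. It thought the cis substitution would add some cost as the ring closed. The forecaster inferred a figure for the climb above the complex from these points.

Then it turned to the two distances. The forecaster argued, probably mistakenly, that the ring oxygens on the substituent would make C8 slightly the better acceptor, a role that more likely falls to the far carbon, C9. It judged C3 to be the most reactive end of the dipole. It expected C3-C8 to be the shorter of the two new distances. It expected O1 to reach C9 somewhat later. The forecaster concluded that both distances would lie short of the separated state and far from final bond lengths. It concluded that the transition state would be central.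

I leave the forecast here and go to the calculation. How many stages does the path have? Along the path the bonds change in one stage.

I take the new bonds one at a time. The optimised transition state has a C3-C8 distance of 2.16 Å at the transition state. The forecast of 2.20 Å for C3-C8 came out 0.04 Å too long, which counts as a hit.

Now the oxygen end. The same structure has an O1-C9 distance of 2.12 Å. The forecast of 2.28 Å for O1-C9 came out 0.16 Å too long.

For scale I look at the finished ring. The calculation gives a C3-C8 distance of 1.55 Å at the product end of the path and an O1-C9 distance of 1.44 Å.

Next I turn to bonding, where charges are IAO charges and bond orders are Wiberg bond orders in the IAO basis, at B3LYP-D3(BJ)/def2-SVP. The new bonds show a bond order of 0.39 for C3-C8 at the transition state and a bond order of 0.35 for O1-C9. The three bonds of the starting framework show a bond order of 1.38 for C3-N4, a bond order of 1.48 for C8-C9 and a bond order of 1.21 for N4-O1.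

How far has each new bond come? C3-C8 has made 40% of its change in bond order, and O1-C9 has made 36% of its change in bond order. On average the two forming bonds stand at 38% of their change in bond order. The blind forecast that the transition state would be central does not hold: this is an early transition state.

Now I need energies, and one convention comes with them: energies are given in electronic energy at M06-2X/def2-TZVP//B3LYP-D3(BJ)/def2-SVP in the gas phase and a barrier is counted from the complex of the two partners, unless something else is named. Where does the path end? The step delivers a reaction energy that comes to -27.7 kcal/mol in electronic energy between the minima at the two ends of the path at M06-2X/def2-TZVP//B3LYP-D3(BJ)/def2-SVP in the gas phase.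

What does the climb cost each partner? The electronic distortion energy of partner A at B3LYP-D3(BJ)/def2-SVP in the gas phase, 15.6 kcal/mol, is larger than that of partner B, 10.6 kcal/mol. Against that stands an electronic interaction energy of -21.9 kcal/mol between the two distorted partners at the transition state at B3LYP-D3(BJ)/def2-SVP in the gas phase.

I finish with the barrier itself. The barrier in electronic energy above the complex of the two partners in the gas phase, always with the saddle point and the minima on both sides as optimised at B3LYP-D3(BJ)/def2-SVP, comes to 13.7 kcal/mol at B3LYP-D3(BJ)/def2-SVP, 15.7 kcal/mol at B3LYP/6-31G(d), 14.9 kcal/mol at M06-2X/6-31G(d), 14.3 kcal/mol at PBE0-D3(BJ)/def2-TZVP and 18.0 kcal/mol at M06-2X/def2-TZVP. The blind forecast of 19.0 kcal/mol for the barrier in electronic energy above the complex of the two partners at M06-2X/def2-TZVP//B3LYP-D3(BJ)/def2-SVP in the gas phase came out 1.0 kcal/mol too high, which counts as a hit.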